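The forecaster saw the structures, the bonds that change, the level, the medium and what was asked, and it saw no number of the calculation. The reaction as drawn is `c1(CC(F)F)[c:8]([Cl:4])c(C(=O)NCc2ccc(cc2)C(C)(C)C)n(n1)C.c1cc[n-:7]c1>>c1[n:7](ccc1)-[c:8]1c(nn(c1C(NCc1ccc(C(C)(C)C)cc1)=O)C)CC(F)F.[Cl-:4]`. What happens here is an attack of an anionic nucleophile on a halogen-bearing aromatic carbon. In the substrate, C8 is a carbon of a five-membered ring with two nitrogen atoms, and it carries Cl4. In the pyrrolide, N7 carries the formal negative charge. In the product, C8 is bonded to N7, and chloride stands as the second product. Between the two sides, C8-N7 forms and C8-Cl4 breaks.

The forecaster reasoned that C8 was the central carbon of the ring and normally its most electron-rich position. The ring should therefore offer little help in holding extra negative charge. The forecaster thought that the neighbouring carboxamide group would give some acceptance. The difluoroethyl group should add a weak inductive pull. To the forecaster, neither group would compare with a nitro group. A stable addition intermediate seemed unlikely to the forecaster. The forecaster assumed a single concerted event. The forecaster pictured the pyrrolide as a weak, soft nitrogen nucleophile. The anion should bind tightly to the amide hydrogen, and that contact would have to distort at the saddle point. Some remaining contact with the amide should bring only modest relief. The forecaster concluded that the tightly bound anion and the poorly activated ring would push the barrier up. The forecaster reasoned that substantial bond formation would be needed before chloride could depart. C8-Cl4 should be stretched well beyond its normal length at the saddle point. C8-N7 should be fairly short there, though longer than in the product.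

OrbMol v2 (a neural network potential) provided the energies and structures. Numbers mean gas-phase free energy (1 atm, 298 K, Grimme's treatment of low modes), measured from the two partners' complex, where nothing else is named. The step carries a 30.0 kcal/mol barrier; the blind forecast of 32.0 kcal/mol for the barrier came out 2.0 kcal/mol too high. Its overall energy balance is a -34.1 kcal/mol reaction energy, between the minima at either end, the products lying together as one complex. One starting conformer stands behind the barrier.

GFN2-xTB supplied both the charges and the Wiberg bond orders. Between the two partners, the pyrrolide has given up charge at the transition state, and the substrate has taken up charge at the transition state. The two changing bonds carry a bond order of 0.43 for C8-N7 at the transition state and a bond order of 0.84 for C8-Cl4. For the new bond, the optimised structures have C8-N7 measuring 1.41 Å at the product end of the path, against a C8-N7 distance of 1.90 Å at the saddle. The forecast of 1.80 Å for C8-N7 lay 0.10 Å too short. For the bond that breaks, the computation finds C8-Cl4 of length 1.72 Å at the path's reactant end, against a C8-Cl4 distance of 1.84 Å at the saddle point. The forecast of 2.20 Å for C8-Cl4 lay 0.36 Å too long. The potential was built to copy ωB97M-V/def2-TZVPD. To match DFT on similar steps, the energy of the saddle point was lowered by three tenths of a kcal/mol.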